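`C=[C:9]1[NH:5][N:1]=[C:7](C)[CH:3]1C`

Two ring bonds have to go. C3-C7 breaks, and N5-C9 breaks. I commit to that and read the rest off the drawing.

The starting molecule is `C=[C:9]1[NH:5][N:1]=[C:7](C)[CH:3]1C`. Its ring runs C9, N5, N1, C7, C3 and back to C9. C9 carries a methylene group outside the ring. C7 carries a methyl group, and C3 carries another. N5 bears a hydrogen.

Now I cut. With both ring bonds gone, the ring falls into two fragments. One fragment keeps C9 and C3 with the methylene group and one methyl group: `C=[C:9]=[CH:3]C`. In it, C3-C9 rises to a double bond, so C9 holds two double bonds in a row. The other fragment keeps C7, N1 and N5: `C[C-:7]=[N+:1]=[NH:5]`. In it, N5-N1 rises to a double bond. C7 is drawn with a negative formal charge and N1 with a positive one. The whole step reads `C=[C:9]1[NH:5][N:1]=[C:7](C)[CH:3]1C>>C=[C:9]=[CH:3]C.C[C-:7]=[N+:1]=[NH:5]`.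

At the saddle point the reacting atoms form a ring of five atoms. These are the five labelled atoms I just walked around.

So I know what changes. What I want next is a height. How high is the barrier for pulling this ring apart? Where does the product pair lie against the starting ring? And how much does each answer move when the method changes while the structures stay as they were optimised?

I need a convention before any energy: what follows is electronic energy at B3LYP-D3(BJ)/def2-SVP in the gas phase wherever nothing else is named, with each barrier counted from the minimum at the reactant end of the path.

I start with the level that found the geometries. The calculation gives a barrier of 88.2 kcal/mol in electronic energy above the minimum at the reactant end of the path at B3LYP-D3(BJ)/def2-SVP in the gas phase. For the far end of the path it gives a reaction energy of 74.8 kcal/mol in electronic energy between the minima at the two ends of the path at B3LYP-D3(BJ)/def2-SVP in the gas phase.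

Next I take the same functional with the dispersion term removed. That yields a barrier of 87.8 kcal/mol in electronic energy above the minimum at the reactant end of the path at B3LYP/def2-SVP//B3LYP-D3(BJ)/def2-SVP in the gas phase. On the term itself, at B3LYP-D3(BJ)/def2-SVP, in electronic energy, the D3(BJ) dispersion term moves the barrier, counted from the minimum at the reactant end of the path, by 0.5 kcal/mol, which counts as about the same. The two ends of the path are then separated by a reaction energy of 71.3 kcal/mol in electronic energy between the minima at the two ends of the path at B3LYP/def2-SVP//B3LYP-D3(BJ)/def2-SVP in the gas phase.

Then I change the functional and the basis set. The second functional gives a barrier of 92.0 kcal/mol in electronic energy above the minimum at the reactant end of the path at M06-2X/def2-TZVP//B3LYP-D3(BJ)/def2-SVP in the gas phase. Against my starting value, going from B3LYP-D3(BJ)/def2-SVP to M06-2X/def2-TZVP//B3LYP-D3(BJ)/def2-SVP, in electronic energy in the gas phase, raises the barrier, counted from the minimum at the reactant end of the path, by 3.8 kcal/mol. For the product pair it gives a reaction energy of 76.5 kcal/mol in electronic energy between the minima at the two ends of the path at M06-2X/def2-TZVP//B3LYP-D3(BJ)/def2-SVP in the gas phase.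

One functional remains. For the product pair the calculation gives a reaction energy of 79.9 kcal/mol in electronic energy between the minima at the two ends of the path at ωB97M-V/def2-TZVP//B3LYP-D3(BJ)/def2-SVP in the gas phase. For the height it gives a barrier of 94.4 kcal/mol in electronic energy above the minimum at the reactant end of the path at ωB97M-V/def2-TZVP//B3LYP-D3(BJ)/def2-SVP in the gas phase. Against my starting value, going from B3LYP-D3(BJ)/def2-SVP to ωB97M-V/def2-TZVP//B3LYP-D3(BJ)/def2-SVP, in electronic energy in the gas phase, raises the barrier, counted from the minimum at the reactant end of the path, by 6.1 kcal/mol.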